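Three bonds change in `Fc1ccc([C:9]#[CH:7])cc1.C1CO[BH:4]O1>>Fc1ccc([C:9](=[CH2:7])[B:4]2OCCO2)cc1`: C9-B4 forms, C7-H4 forms, and B4-H4 breaks. As drawn, from left to right, this step is a hydroboration of an alkyne by a free monomeric borane, boron and hydrogen adding to one side over four centres.

I read the partners. C9 carries the ring with the fluorine, and C7 is the alkyne end that bears a hydrogen. B4 carries H4 and two oxygens. The borane's ring has five atoms. H4 ends up on C7 and B4 ends up on C9, so both new bonds land on the alkyne unit.

The step has a saddle point, and I want its height. How high is it? Which number do I call the barrier? How far does that number move when I change the kind of energy?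

I start with the bare electronic energy. Unless something else is named, barriers are counted from the separated molecules and given in electronic energy, in the gas phase, at ωB97M-V/def2-TZVP//B3LYP-D3(BJ)/def2-SVP. The saddle point carries a barrier of 34.0 kcal/mol at ωB97M-V/def2-TZVP//B3LYP-D3(BJ)/def2-SVP in the gas phase, in electronic energy, above the separated molecules. That is my reference.

Now the zero-point energy goes on. With it, the saddle point carries a barrier of 34.1 kcal/mol at ωB97M-V/def2-TZVP//B3LYP-D3(BJ)/def2-SVP in the gas phase, in electronic energy with zero-point energy, above the separated molecules.

I commit to that and move on to enthalpy. The enthalpy of activation is the difference in enthalpy between the saddle point and the starting molecules. The climb comes out as a barrier of 33.6 kcal/mol at ωB97M-V/def2-TZVP//B3LYP-D3(BJ)/def2-SVP in the gas phase, in enthalpy, above the separated molecules.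

Next I take the harmonic treatment of the modes. Here I find a barrier of 46.1 kcal/mol at ωB97M-V/def2-TZVP//B3LYP-D3(BJ)/def2-SVP in the gas phase, in free energy (harmonic, 1 atm), above the separated molecules. Going from electronic energy to free energy (harmonic, 1 atm) at B3LYP-D3(BJ)/def2-SVP in the gas phase raises the barrier, counted from the separated molecules, by 12.1 kcal/mol.

Now the low modes. I switch to the treatment after Grimme and keep the standard state. That brings me to a barrier of 46.7 kcal/mol at ωB97M-V/def2-TZVP//B3LYP-D3(BJ)/def2-SVP in the gas phase, in free energy (low modes after Grimme, 1 atm), above the separated molecules.

The standard state comes last. I go back to the harmonic modes and change to the molar standard. I read a barrier of 44.2 kcal/mol at ωB97M-V/def2-TZVP//B3LYP-D3(BJ)/def2-SVP in the gas phase, in free energy (harmonic, 1 M), above the separated molecules. With the low modes treated after Grimme again, I arrive at a barrier of 44.8 kcal/mol at ωB97M-V/def2-TZVP//B3LYP-D3(BJ)/def2-SVP in the gas phase, in free energy (low modes after Grimme, 1 M), above the separated molecules.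

Where does the step lead? The step has a reaction energy of -43.3 kcal/mol at B3LYP-D3(BJ)/def2-SVP in the gas phase, in electronic energy, between the minima at the two ends of the path. It also has a reaction energy of -42.3 kcal/mol at ωB97M-V/def2-TZVP//B3LYP-D3(BJ)/def2-SVP in the gas phase, in electronic energy, between the minima at the two ends of the path.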